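`C1CC1[N+:1](=[CH2:7])[O-:5].CCC[C:8]#[N:3]`

One group changes and nothing else: the substituent on N1 is cyclopropyl in one member and ethyl in the other. I write both reactions out. The cyclopropyl member runs `C1CC1[N+:1](=[CH2:7])[O-:5].CCC[C:8]#[N:3]>>CCC[C:8]1=[N:3][CH2:7][N:1](C2CC2)[O:5]1`. The ethyl member runs `CC[N+:1](=[CH2:7])[O-:5].CCC[C:8]#[N:3]>>CCC[C:8]1=[N:3][CH2:7][N:1](CC)[O:5]1`. Both take the same partner, `CCCC#N`.

I read the drawing. Two bonds form: C7-N3 and O5-C8. A ring of five atoms closes, made of C8, N3, C7, N1 and O5. C7-N1 drops to a single bond, and C8-N3 drops from a triple to a double bond.

Where does the changed group sit? N1 belongs to neither new bond. N1 is bonded to C7 and to O5, and each of those atoms takes a new bond. The group is attached at N1, one atom away from both.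

That leaves me with three questions. How high is the barrier in each member? Does the group on N1 pull one new bond out of balance with the other? Where does each step end?

I start with the barrier and fix the convention for the energies: barriers are counted from the separated molecules; unless something else is named they are given in electronic energy, in the gas phase, at ωB97M-V/def2-TZVP//B3LYP-D3(BJ)/def2-SVP. Going from the cyclopropyl member to the ethyl member lowers the barrier in electronic energy above the separated molecules at ωB97M-V/def2-TZVP//B3LYP-D3(BJ)/def2-SVP in the gas phase by 2.5 kcal/mol, from 16.3 kcal/mol to 13.8 kcal/mol.

Now I go to the saddle points, one member at a time. I fix the terms for the bonds: by bond order is meant the Wiberg bond order in the IAO basis, by charge the IAO charge, at B3LYP-D3(BJ)/def2-SVP. C7 and O5 are the two neighbours of N1, and I hold their new bonds against each other. How do C7-N3 and O5-C8 stand with the cyclopropyl group on N1? O5-C8 and C7-N3 are about equally far along at the transition state of the cyclopropyl member. I put the ethyl group on N1 and ask the same question. O5-C8 and C7-N3 are about equally far along at the transition state of the ethyl member.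

Where on the path do the saddle points lie? The transition state is early in both members. I line up the remaining measures next. The two members are about the same in the mean share of their change in bond order that the two forming bonds have made, the charge on C7, the charge on O5, the charge on N3, the charge on C8 and the synchronicity, all at the transition state.

Now the far end of the path. I compare the two products with their starting molecules. The reaction energy in electronic energy between the separate, relaxed molecules of the two sides at ωB97M-V/def2-TZVP//B3LYP-D3(BJ)/def2-SVP in the gas phase for the cyclopropyl member, -27.7 kcal/mol, and that for the ethyl member, -26.8 kcal/mol, are about the same.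

One comparison remains, the barrier at the level used for the geometries. The barrier in electronic energy above the separated molecules at B3LYP-D3(BJ)/def2-SVP in the gas phase for the cyclopropyl member, 13.6 kcal/mol, is higher than that for the ethyl member, 10.6 kcal/mol.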